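Which bonds have to change in `[H]/N=[CH:6]\[N+:5]([O-:7])=[C:4]=C>>[H]/N=[CH:6]\[O:7][N:5]=[C:4]=C`, and how high is the barrier of this step?

Start with C6-O7, the bond to be made, and C6-N5, the bond to be broken. The steps classed with this one are steps that start from one molecule, taken from a public data set and computed anew; they share one pattern of bonds with it: a carbon-oxygen bond forms and a carbon-nitrogen bond breaks. The sorting looks at the changing bonds and at which of them share an atom, at nothing beyond in the molecule; the members hold up to 10 non-hydrogen atoms.

The reactant is one open-chain molecule of six non-hydrogen atoms. At one end stands an imine nitrogen that bears a hydrogen and has a double bond to C6. C6 carries one hydrogen and is joined by a single bond to N5. N5 is the branching atom: it has the formal positive charge, and it holds O7 by a single bond and C4 by a double bond. O7 is a terminal oxygen with the formal negative charge. C4 carries a second double bond, to a methylene end. At the saddle point three of the four labelled atoms form a ring, and the other labelled atom lies outside it. In the product, C6 bears O7 in place of N5, beside its hydrogen and the imine nitrogen. O7 now has two neighbours, C6 and N5, and N5 has two neighbours, O7 and C4. The product carries no formal charges.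

The two barriers told here count from the minimum at the reactant end of the path; in this class one molecule passes through the saddle point; all at B3LYP-D3(BJ)/def2-SVP in the gas phase, the geometries and harmonic frequencies too. The zero-point energy is the vibrational energy left at absolute zero; the saddle point's share less the starting point's is added to the electronic barrier. This step's barrier is 28.7 kcal/mol in electronic energy and 27.1 kcal/mol with zero-point energy: a correction of -1.6 kcal/mol. Four in five of 137 counted steps of the class show a correction from -2.7 kcal/mol to -0.9 kcal/mol, median -2.1 kcal/mol; this step's correction lies inside that range. An estimate for a further step of the class: its electronic barrier with 2.1 kcal/mol taken off, give or take 1.2 kcal/mol; at least four counted steps in five bear that out. Checked on this step itself: 26.6 kcal/mol from the rule, 27.1 kcal/mol from the calculation, a distance of 0.5 kcal/mol, inside the margin.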